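`CCC(=O)[C:1]#[N+:6][S-:7].CN(C)C(=O)[C:2]#[N:3]`

Read as drawn, the sulfur-bearing reactant has a propanoyl group on C1, which places a ketone carbonyl directly beside a reacting carbon. C1 is joined by a triple bond to N6, which carries the formal positive charge, and N6 is joined to S7, which carries the formal negative charge. S7 has N6 as its sole neighbour, and N6 has no substituent beyond C1 and S7. In the other reactant the carbonyl carbon of a dimethylamide group sits on C2, and C2 is joined by a triple bond to N3, which carries no substituent.

The step as drawn is `CCC(=O)[C:1]#[N+:6][S-:7].CN(C)C(=O)[C:2]#[N:3]>>CCC(=O)[c:1]1[n:6][s:7][c:2](C(=O)N(C)C)[n:3]1`. As drawn, from left to right, this step is a 1,3-dipolar cycloaddition of a nitrile sulfide to a cyano group.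

From the drawing, C1 has to bond to N3 and S7 has to bond to C2, and C1-N3 and S7-C2 are the two new bonds. The ring of the drawn product has five atoms: two carbons, two nitrogens and one sulfur. Going round it, one meets C1, N6, S7, C2 and N3, and then C1 again. C1-N6 and N3-C2, drawn as triple bonds on the left, are ring bonds on the right. The formal charges on N6 and S7 are absent from the drawn product. The propanoyl group stays on C1 and the dimethylamide group stays on C2, and neither carbonyl group is among the bonds that form.

Unless the sentence names something else, read every energy as electronic energy at B3LYP-D3(BJ)/def2-SVP in the gas phase and every barrier as measured from the complex of the two partners. Charges are IAO charges and bond orders are Wiberg bond orders in the IAO basis.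

The atoms to look at are C1 and N3, and S7 and C2. Once 3% of the stretch of the path in which the bonds change lies behind, the electronic energy at B3LYP-D3(BJ)/def2-SVP in the gas phase has come to 8.8 kcal/mol above the complex of the two partners; C1-N3 measures 2.70 Å (bond order 0.04), S7-C2 measures 2.78 Å (0.10).

Where on the stretch does the transition state lie? The transition state lies at 41% of the stretch of the path in which the bonds change. The path has a single stage.

How high is the climb to the transition state? The calculation finds a barrier of 12.0 kcal/mol at B3LYP-D3(BJ)/def2-SVP in the gas phase, in electronic energy, above the complex of the two partners and a barrier of 13.3 kcal/mol at ωB97M-V/def2-TZVP//B3LYP-D3(BJ)/def2-SVP in the gas phase, in electronic energy, above the complex of the two partners.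

How far have C1-N3 and S7-C2 come at the transition state? At the transition state the two forming bonds stand, on average, at 21% of their change in bond order; under 40% counts as early and over 60% as late, so it is early; the per cent of the stretch measures something else, the place on the way.

The atoms to look at once more are C1, N3, S7 and C2. Once 99% of the stretch of the path in which the bonds change lies behind, the electronic energy at B3LYP-D3(BJ)/def2-SVP in the gas phase has come to 33.0 kcal/mol below the complex of the two partners; C1-N3 measures 1.44 Å (bond order 1.17), S7-C2 measures 1.82 Å (1.10). The point at 99% of that stretch is not the path's end: its energy stands 11.6 kcal/mol above the minimum at the product end of the path. The calculation gives a reaction energy of -44.6 kcal/mol at B3LYP-D3(BJ)/def2-SVP in the gas phase, in electronic energy, between the minima at the two ends of the path.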